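What happens to the atoms in this step, and which groups sit at the reacting atoms on each side?

Let us read the groups at the reacting atoms straight off the drawing: `C/[N:7]=[C:5](\C)[O:9][c:1]1ccc(C(=O)C(F)(F)F)cc1>>C[N:7]([C:5](C)=[O:9])[c:1]1ccc(C(=O)C(F)(F)F)cc1`.

The step drawn here, read from left to right, is a Chapman rearrangement.

Begin with the left side, at C1, a carbon of a benzene ring. It carries O9, its two ring neighbours each bear a hydrogen, and the ring carbon opposite C1 bears a trifluoroacetyl group, a ketone carbonyl with a trifluoromethyl group on it. O9 links that ring to C5, with one single bond to each. C5 carries a methyl group and is joined to N7 by a double bond. N7 carries a methyl group of its own and has no bond to the ring. The reactant is therefore an aryl imidate, with the aryl group on oxygen.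

On the right side stands an amide, with the aryl group on nitrogen. N7 has three single bonds here: to its methyl group, to C5 and to C1. C5 is the carbonyl carbon of an acetyl group, and O9 is its carbonyl oxygen, bonded to no other atom.

The new bond on the product side is C1-N7, and the bond that is gone is C1-O9: C1 passes from O9 to N7. Between the same atoms, C5-N7 drops to a single bond and O9-C5 rises to a double bond.

All energies are electronic energies in the gas phase; reaction energies are differences between the reactant and the product, each at its lowest located minimum; one set of geometries, optimised at B3LYP-D3(BJ)/def2-SVP, serves both levels.

From B3LYP-D3(BJ)/def2-SVP to B3LYP-D3(BJ)/def2-TZVP this step's reaction energy goes from -19.7 kcal/mol to -18.8 kcal/mol, a shift of +0.9 kcal/mol.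

In this class, with 151 steps counted, shifts run from +0.2 kcal/mol to +1.6 kcal/mol in eight cases of ten, with a median of +1.0 kcal/mol; this step, one of those counted, lies inside that span.

On a further step of the class, the estimate of the reaction energy at B3LYP-D3(BJ)/def2-TZVP is the value at B3LYP-D3(BJ)/def2-SVP plus 1.0 kcal/mol, allowing 0.8 kcal/mol, as far as that span reaches from the median; it is the shift's spread that the margin measures: how near either level comes to the true value is another matter.

For this step the rule yields -19.7 kcal/mol plus 1.0 kcal/mol, that is -18.7 kcal/mol, against -18.8 kcal/mol at B3LYP-D3(BJ)/def2-TZVP; 0.1 kcal/mol apart, inside the margin.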